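Study note, groups at the reacting atoms, straight off the drawing of the step: `C=N[N+:3]([C:5](=[CH2:9])[CH2-:6])=[CH2:8]>>C=N[N:3]=[CH2:8].[CH2:9]=[C:5]=[CH2:6]`. The steps classed with this one are steps that start from one molecule, taken from a public data set and computed anew; they share one pattern of bonds with it: a carbon-nitrogen bond breaks and a carbon-carbon single bond becomes a double bond. Membership goes by the changing bonds and by which of them share an atom, not by what else the molecule bears; the largest member has 10 non-hydrogen atoms.

The reactant is one neutral molecule with no ring, and N3 bears its formal positive charge. Three groups sit on N3. C8 is a methylene end, joined to N3 by a double bond. An unlabelled nitrogen is joined to N3 by a single bond and carries a methylene end of its own through a double bond. The third group is attached through C5, again by a single bond. C5 bears two carbons: C9, a methylene end held by a double bond, and C6, a methylene end held by a single bond. C6 bears the formal negative charge, and C5 stands between the two charged atoms. C6, C8 and C9 each carry two hydrogens and no other substituent.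

Now the change. N3-C5 breaks, and the one molecule becomes two. C5-C6 rises to a double bond. In the allene `[CH2:9]=[C:5]=[CH2:6]`, C5 bears two double bonds and nothing else, and C6 has no formal charge. In `C=N[N:3]=[CH2:8]`, N3 has no formal charge and bears two groups, the methylene C8 and the other nitrogen.

The two barriers told here count from the minimum at the reactant end of the path; in this class one molecule passes through the saddle point; all at B3LYP-D3(BJ)/def2-SVP, geometries and harmonic frequencies too, as an ideal gas at 298.15 K and 1 atm. To reach a free energy of activation the electronic barrier is corrected for zero-point energy, for thermal enthalpy and, through minus the temperature times its change, for entropy. The electronic barrier of this step, 4.9 kcal/mol, becomes 3.9 kcal/mol in free energy: the correction amounts to -1.0 kcal/mol. 74 steps counted for the class: a median correction of -1.0 kcal/mol, four in five between -1.6 kcal/mol and -0.5 kcal/mol; this step's correction lies inside that range. For a further step of the class: its electronic barrier less 1.0 kcal/mol, margin 0.6 kcal/mol: enough in at least four of five counted steps. On this step the rule predicts 3.9 kcal/mol, the calculation finds 3.9 kcal/mol, 0.0 kcal/mol away, inside the margin.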